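Exam question: follow the reaction `N#CC[N:5]=[N+:3]=[N-:1].Clc1cccc([C:9]#[CH:4])c1>>N#CC[n:5]1[n:3][n:1][cH:4][c:9]1-c1cccc(Cl)c1` along its path from the reactant end to the product end.

Answer. At the reactant end stand two separate molecules, the azide `N#CC[N:5]=[N+:3]=[N-:1]` and the alkyne `[CH:4]#[C:9]c1cccc(Cl)c1`. In the azide the nitrogen chain runs N5, N3, N1: N5 carries the cyanomethyl group, N3 bears the formal positive charge and N1 the formal negative charge. In the alkyne, C4 is the terminal carbon with its hydrogen, C9 is the inner carbon and carries the aryl ring, and the chlorine stands meta to the alkyne on that ring. C9-C4 is drawn as a triple bond.

Reading the two sides of the reaction against each other, N5 is joined to C9 in the product and N1 is joined to C4. So two bonds form, N5-C9 and N1-C4, and a ring closes through N5, N3, N1, C4 and C9. N3 stands between N5 and N1 in the azide and keeps that place in the ring. The drawn product `N#CC[n:5]1[n:3][n:1][cH:4][c:9]1-c1cccc(Cl)c1` holds a five-membered ring of three nitrogens and two carbons. In it the cyanomethyl group stays on N5 and the aryl ring stays on C9, so the two groups stand on neighbouring ring atoms.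

As drawn, from left to right, this step is a 1,3-dipolar cycloaddition of an azide to an alkyne. The path runs in one stage. Bond orders are Wiberg bond orders in the IAO basis. Three things are left to the calculation: where the transition state lies on the path, how high the barrier is, and how far the forming bonds have come there. Energies are given in electronic energy at B3LYP-D3(BJ)/def2-SVP in the gas phase and a barrier is counted from the complex of the two partners, unless something else is named.

The atoms to watch are N5 with C9 and N1 with C4: the point at 3% of the stretch of the path in which the bonds change has an electronic energy at B3LYP-D3(BJ)/def2-SVP in the gas phase of 13.0 kcal/mol above the complex of the two partners, with 2.48 Å for N5-C9 (bond order 0.07), 2.44 Å for N1-C4 (0.09).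

Where does the transition state lie? The transition state comes at 28% of the stretch of the path in which the bonds change. How high is the path at that point? The calculation gives a barrier of 19.1 kcal/mol above the complex of the two partners, in electronic energy at B3LYP-D3(BJ)/def2-SVP in the gas phase. Beside this comes a barrier of 23.3 kcal/mol above the complex of the two partners, in electronic energy at ωB97M-V/def2-TZVP//B3LYP-D3(BJ)/def2-SVP in the gas phase. How far have the two forming bonds come there? Early or late is judged here by the bond orders: on average the two forming bonds have come 22% of their way at the transition state (early under 40%, late over 60%), which makes it early; the place on the way, in per cent of the stretch, is a second measure.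

Now N5-C9 and N1-C4 again: the point at 75% of the stretch of the path in which the bonds change has an electronic energy at B3LYP-D3(BJ)/def2-SVP in the gas phase of 21.2 kcal/mol below the complex of the two partners, with 1.76 Å for N5-C9 (bond order 0.83), 1.56 Å for N1-C4 (1.04). At 75% of that stretch the path is not yet at its end: the energy there lies 44.9 kcal/mol above the minimum at the product end of the path. Over the step as drawn, the calculation finds a -66.1 kcal/mol reaction energy between the minima at the two ends of the path, in electronic energy at B3LYP-D3(BJ)/def2-SVP in the gas phase.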